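What happens, bond by bond, in the step `C[Se:5]c1ccoc1.Clc1ccc([C:4](=[O:1])[O:7][OH:3])cc1>>C[Se@:5](c1ccoc1)=[O:3].Clc1ccc([C:4]([OH:1])=[O:7])cc1`, and how high is its barrier?

Se5-O3 and H3-O1 have to form, while O3-H3 and O3-O7 have to break. As drawn, from left to right, this step is an oxidation of a selenide to the selenoxide by a peracid. Partner A is `C[Se:5]c1ccoc1`, which bears Se5, and partner B is `[O:1]=[C:4]([O:7][OH:3])c1ccc(Cl)cc1`, which bears O1, H3, O3, C4 and O7.

Se5 bears a methyl group and a carbon of a ring. That ring has five members, one of them an oxygen. In partner B, O3 is the end of the peroxy chain and carries H3, and O7 links O3 to C4. C4 also carries O1 as its doubly bonded oxygen, and the aryl ring on that carbon bears a chlorine. As drawn, the selenium product keeps the methyl group and the ring on Se5 and gains O3 as a doubly bonded oxygen. H3 moves across to O1, C4-O1 drops to a single bond, and O7-C4 rises to a double bond.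

Three questions remain open. For the analysis below, the bond orders are of Wiberg's kind, in the IAO basis and the charges are IAO charges, at B3LYP-D3(BJ)/def2-SVP. Which partner gives up electrons? How far has each of the four bonds come at the saddle point? How high is the barrier?

The optimised saddle point has a single imaginary frequency of 275i cm-1 and shows Se5-O3 at 2.33 Å and H3-O1 at 1.74 Å and O3-H3 at 1.00 Å and O3-O7 at 1.76 Å at the transition state. For scale, the path opens with O3-O7 at 1.43 Å at the reactant end of the path and ends with Se5-O3 at 1.68 Å at the product end of the path.

The heavy-atom bonds come next. Se5-O3 has made 33% of its change in bond order at the transition state, and O3-O7 has made 40% of its change in bond order. The two bonds to the migrating hydrogen are the other pair: H3-O1 has made 11% of its change in bond order, and O3-H3 has made 2% of its change in bond order. The four forming and breaking bonds have made 22% of their change in bond order on average, and the transition state is early.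

Does the hydrogen transfer keep pace with the heavy-atom changes? Along the path Se5-O3 changes before O3-H3, and along the path O3-H3 lags behind O3-O7. Along the path H3-O1 and O3-H3 change together. The path has a single stage.

The electrons run between the partners as follows: partner A has given up 0.38 e of charge at the transition state, and partner B has taken up 0.38 e of charge at the transition state. At the selenium atom, 0.21 e on Se5 at the reactant end of the path stands beside 0.47 e on Se5 at the transition state.

Now the energies. The level is ωB97X-D/def2-TZVP//B3LYP-D3(BJ)/def2-SVP in the gas phase and the energies are given in free energy (harmonic, 1 atm), unless something else is named; a barrier is counted from the complex of the two partners. The calculation gives a 17.0 kcal/mol barrier at ωB97X-D/def2-TZVP//B3LYP-D3(BJ)/def2-SVP in the gas phase, in free energy (harmonic, 1 atm), above the complex of the two partners.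

Where does the step end? Its end point comes with a reaction energy of -41.2 kcal/mol at ωB97X-D/def2-TZVP//B3LYP-D3(BJ)/def2-SVP in the gas phase, in free energy (harmonic, 1 atm), between the minima at the two ends of the path.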